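A: The bonds to make and break sit in `CC(=O)OC[CH2:4][C:8](C)(C)[Se@:5](C)=[O:3]>>CC(=O)OC[CH:4]=[C:8](C)C.C[Se:5][OH:3]`. H4-O3 forms, and H4-C4 and C8-Se5 break. C4-C8 rises to a double bond, and Se5-O3 drops to a single bond.

B: What stands on the reacting carbons?

A: C8 carries two methyl groups and the selenium. C4 carries H4, a second hydrogen and a methylene group that links it to the ester group. Se5 holds a methyl group and O3.

B: And what do you call the step?

A: As drawn, from left to right, this step is a selenoxide syn elimination.

B: How high is its saddle point? And what happens to that height when the kind of energy, the level or the medium changes?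

A: Start with the convention: energies are given in electronic energy at ωB97M-V/def2-TZVP//B3LYP-D3(BJ)/def2-SVP in the gas phase and a barrier is counted from the minimum at the reactant end of the path, unless something else is named. On that footing the step has a barrier of 21.2 kcal/mol in electronic energy above the minimum at the reactant end of the path at ωB97M-V/def2-TZVP//B3LYP-D3(BJ)/def2-SVP in the gas phase.

B: And the next kind of energy?

A: Next comes a barrier of 17.9 kcal/mol in electronic energy with zero-point energy above the minimum at the reactant end of the path at ωB97M-V/def2-TZVP//B3LYP-D3(BJ)/def2-SVP in the gas phase.

B: What exactly is the enthalpy of activation?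

A: The enthalpy of activation is the enthalpy of the saddle point minus the enthalpy of the starting minimum. The calculation has a barrier of 17.8 kcal/mol in enthalpy above the minimum at the reactant end of the path at ωB97M-V/def2-TZVP//B3LYP-D3(BJ)/def2-SVP in the gas phase.

B: And free energy?

A: The harmonic treatment yields a barrier of 17.6 kcal/mol in free energy (harmonic, 1 atm) above the minimum at the reactant end of the path at ωB97M-V/def2-TZVP//B3LYP-D3(BJ)/def2-SVP in the gas phase.

B: What about the low modes?

A: Treated after Grimme, they give a barrier of 17.7 kcal/mol in free energy (low modes after Grimme, 1 atm) above the minimum at the reactant end of the path at ωB97M-V/def2-TZVP//B3LYP-D3(BJ)/def2-SVP in the gas phase.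

B: Does the standard state move anything?

A: Changing it in the harmonic treatment leads to a barrier of 17.6 kcal/mol in free energy (harmonic, 1 M) above the minimum at the reactant end of the path at ωB97M-V/def2-TZVP//B3LYP-D3(BJ)/def2-SVP in the gas phase. For the Grimme treatment, the same change leads to a barrier of 17.7 kcal/mol in free energy (low modes after Grimme, 1 M) above the minimum at the reactant end of the path at ωB97M-V/def2-TZVP//B3LYP-D3(BJ)/def2-SVP in the gas phase.

B: Keep the geometries and change the level. What comes out?

A: One set of structures, the saddle point and the minima on both sides as optimised at B3LYP-D3(BJ)/def2-SVP, gives a barrier in electronic energy above the minimum at the reactant end of the path in the gas phase of 13.5 kcal/mol at B3LYP-D3(BJ)/def2-SVP, 15.0 kcal/mol at B3LYP/6-31G(d), 21.4 kcal/mol at ωB97X-D/def2-TZVP and 21.2 kcal/mol at ωB97M-V/def2-TZVP.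

B: And each against the level of the geometry?

A: Set against B3LYP-D3(BJ)/def2-SVP, B3LYP/6-31G(d)//B3LYP-D3(BJ)/def2-SVP raises the barrier, counted from the minimum at the reactant end of the path, by 1.5 kcal/mol; both barriers are in electronic energy in the gas phase.

B: The other one?

A: Set against B3LYP-D3(BJ)/def2-SVP, ωB97X-D/def2-TZVP//B3LYP-D3(BJ)/def2-SVP raises the barrier, counted from the minimum at the reactant end of the path, by 7.9 kcal/mol; both barriers are in electronic energy in the gas phase.

B: Now the medium, last of all.

A: The barrier, counted from the minimum at the reactant end of the path, rises by 2.0 kcal/mol on the way from the gas phase into a conductor-like polarizable continuum model of acetonitrile, at B3LYP-D3(BJ)/def2-SVP, in electronic energy.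

B: And a second model?

A: The barrier, counted from the minimum at the reactant end of the path, rises by 1.7 kcal/mol on the way from the gas phase into the SMD (solvation model based on density) continuum model of acetonitrile, at B3LYP-D3(BJ)/def2-SVP, in electronic energy.

B: A second solvent?

A: The barrier, counted from the minimum at the reactant end of the path, rises by 1.1 kcal/mol on the way from the gas phase into a conductor-like polarizable continuum model of toluene, at B3LYP-D3(BJ)/def2-SVP, in electronic energy.

B: Its other model?

A: The barrier, counted from the minimum at the reactant end of the path, moves by 0.7 kcal/mol on the way from the gas phase into the SMD (solvation model based on density) continuum model of toluene, at B3LYP-D3(BJ)/def2-SVP, in electronic energy: the two values count as about the same.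

B: Where does the step lead, once `CC(=O)OCC=C(C)C` and `C[Se]O` stand at the far end?

A: The step shows a -11.6 kcal/mol reaction energy in electronic energy between the minima at the two ends of the path at B3LYP-D3(BJ)/def2-SVP in the gas phase. It also has a -9.7 kcal/mol reaction energy in electronic energy between the minima at the two ends of the path at ωB97M-V/def2-TZVP//B3LYP-D3(BJ)/def2-SVP in the gas phase.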